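`C[C:5](=O)[O:2]/[CH:8]=[C:6](/CC#N)[C:3](C)=[O:4]>>C[C:5](=O)[O:4]/[C:3](C)=[C:6](/CC#N)[CH:8]=[O:2]`

`C[C:5](=O)[O:2]/[CH:8]=[C:6](/C(=O)C(F)(F)F)[C:3](C)=[O:4]>>C[C:5](=O)[O:4]/[C:3](C)=[C:6](/C(=O)C(F)(F)F)[CH:8]=[O:2]`

As drawn, from left to right, either reaction is a 1,5-shift of an acyl group between the two oxygens of an enol ester of a 1,3-dicarbonyl compound.

What stays the same in both reactions is the working part: an acetyl group on oxygen, a three-carbon chain, and a methyl ketone at the other end of that chain. Each starting material is an enol ester. O2 is joined to the acetyl carbon C5 and to C8, an alkene carbon that carries one hydrogen. C8 is double-bonded to C6, and C6 is joined to C3, the carbonyl carbon of the methyl ketone, whose oxygen is O4. In the cyanomethyl member and in the trifluoroacetyl member alike, the acetyl group passes from one oxygen to the other: O4-C5 forms and O2-C5 breaks. The chain between the two oxygens swaps its bonds in the same step. C3-C6 rises to a double bond, C8-O2 rises to a double bond, O4-C3 drops to a single bond and C6-C8 drops to a single bond. The one group that differs sits on C6, the middle carbon of the chain. Neither bond that forms or breaks touches C6; it is bonded directly to C3 and C8, the two carbons that carry the oxygens. The cyanomethyl member has a methylene on C6, with a cyano group on that methylene. The trifluoroacetyl member has a ketone carbonyl on C6, with a trifluoromethyl group on its carbon. Each product is again an enol ester, now through O4 on C3, which keeps its methyl group, and C8 is now an aldehyde carbon.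

Both kinds of energy are computed on one set of geometries, optimised at B3LYP-D3(BJ)/def2-SVP, with the harmonic frequencies from there; the zero of both barriers is the reactant at its lowest located minimum; all barriers here come from one level, B3LYP-D3(BJ)/def2-SVP, in the gas phase; two barriers that lie 1.0 kcal/mol or less apart count as too close to call; a zero-point-corrected energy holds the electronic energy and the zero-point energy of the harmonic vibrations.

The cyanomethyl member comes to a barrier of 18.0 kcal/mol in electronic energy, the trifluoroacetyl member to one of 7.9 kcal/mol: the two lie 10.1 kcal/mol apart, and the trifluoroacetyl member has the lower barrier.

The cyanomethyl member's barrier stands at 17.2 kcal/mol and the trifluoroacetyl member's at 7.8 kcal/mol in the zero-point-corrected energy; between the two lies a gap of 9.4 kcal/mol, the trifluoroacetyl member being the lower.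

The barriers move by -0.8 kcal/mol for the cyanomethyl member and by -0.1 kcal/mol for the trifluoroacetyl member between electronic energy and the zero-point-corrected energy; taken as the trifluoroacetyl member's barrier less the cyanomethyl member's, the gap is -10.1 kcal/mol in electronic energy and -9.4 kcal/mol in the zero-point-corrected energy, a move of 0.7 kcal/mol.

For the 311 pairs counted in this class, which 235 reactions make up, the sizes of the moves have these medians: 0.6 kcal/mol for a barrier, 0.2 kcal/mol for a gap; for eight of ten gaps the move is 0.3 kcal/mol or less; among the 175 pairs with a called gap in electronic energy the order is the same in the zero-point-corrected energy for 168, the other way round for none and too close to call for 7; the count takes in this pair too.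

For a further pair of this class, the gap in the zero-point-corrected energy is estimated as the gap in electronic energy, plus or minus 0.3 kcal/mol in eight cases of ten; a barrier by itself moves by 0.6 kcal/mol in the median, at least twice as far as a gap (0.2 kcal/mol); what is counted is what the change of the kind of energy does to a pair's gap, not the error of the harmonic treatment.

With 0.7 kcal/mol, the move of this pair's gap lies beyond the allowance of 0.3 kcal/mol; and the order stands: the lower barrier is the trifluoroacetyl member's in electronic energy and in the zero-point-corrected energy.

How often such an estimate holds was counted on some computed cases of the class; for further cases it may hold less often.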